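Question: along the path of `Clc1cccc([C:2]#[N+:9][O-:7])c1.C/[CH:8]=[CH:6]/C=O>>C[C@H:8]1[O:7][N:9]=[C:2](c2cccc(Cl)c2)[C@@H:6]1C=O`, what happens to the bonds, and how high is the barrier?

Answer: The bonds change in a ring of five atoms: C2, N9, O7, C8 and C6. In `[O-:7][N+:9]#[C:2]c1cccc(Cl)c1`, C2 carries the chlorophenyl ring and is triple-bonded to N9. N9 bears the formal positive charge and is bonded to O7, which bears the formal negative charge. In `C/[CH:8]=[CH:6]/C=O`, C6 and C8 are joined by the double bond; C8 carries the methyl group and C6 the aldehyde group. As drawn, from left to right, this step is a 1,3-dipolar cycloaddition of a nitrile oxide to an alkene. Two bonds form, C2-C6 and O7-C8, and these close the ring of `C[C@H:8]1[O:7][N:9]=[C:2](c2cccc(Cl)c2)[C@@H:6]1C=O`. In that ring O7 is bonded to N9 and C8, N9 is double-bonded to C2, and C2 is bonded to C6, which is bonded to C8. C8 keeps the methyl group, C6 the aldehyde group and C2 the chlorophenyl ring. C6-C8 drops to a single bond. C2-N9 is drawn triple on the left of the arrow and double on the right. The transition state is s-trans: the carbonyl group on C6 has its oxygen on the side of its bond to C6 away from the double bond C6-C8.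

Barriers are counted from the complex of the two partners; unless something else is named they are given in electronic energy, in the gas phase, at B3LYP-D3(BJ)/def2-SVP. Bond orders are Wiberg bond orders in the IAO basis and charges are IAO charges.

The atoms to watch are the pair C2 and C6 and the pair O7 and C8, each pair joined by a new bond in the product. At 1% of the stretch of the path in which the bonds change the electronic energy at B3LYP-D3(BJ)/def2-SVP in the gas phase is 8.2 kcal/mol above the complex of the two partners, with C2-C6 at 2.63 Å (bond order 0.04), O7-C8 at 2.53 Å (0.06).

Where does the transition state lie? The transition state comes at 39% of the stretch of the path in which the bonds change.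

How high is it? The calculation finds a barrier of 15.4 kcal/mol in electronic energy above the complex of the two partners at B3LYP-D3(BJ)/def2-SVP in the gas phase. Beside that figure stands a barrier of 17.5 kcal/mol in electronic energy above the complex of the two partners at ωB97M-V/def2-TZVP//B3LYP-D3(BJ)/def2-SVP in the gas phase.

How far have the bond changes come at the transition state? Judged by how far the bond changes have come at the transition state, 29% on average (under 40% early, over 60% late), the transition state is early; the per cent of the stretch says where it lies on the way, which is another measure. The path runs in one stage.

Now turn to the same two pairs of atoms once again, C2 with C6 and O7 with C8. At 73% of the stretch of the path in which the bonds change the electronic energy at B3LYP-D3(BJ)/def2-SVP in the gas phase is 1.3 kcal/mol above the complex of the two partners, with C2-C6 at 1.87 Å (bond order 0.73), O7-C8 at 1.85 Å (0.64).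

At 73% of that stretch the path is not yet at its end: the energy there lies 31.0 kcal/mol above the minimum at the product end of the path. The calculation gives a reaction energy in electronic energy between the minima at the two ends of the path at B3LYP-D3(BJ)/def2-SVP in the gas phase that comes to -29.7 kcal/mol. This step's reaction energy is better taken from ωB97M-V/def2-TZVP, which on the same geometries gives -39.4 kcal/mol.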